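Given `C[N+:1](C)([O-:2])[CH2:4]/[CH:3]=[CH:6]/C1OCCO1>>C[N:1](C)[O:2][C@@H:6](C1OCCO1)[CH:3]=[CH2:4]`, which bonds have to be made and broken, and what stands at the atoms that react? As drawn, from left to right, this step is a [2,3]-Meisenheimer rearrangement of an allylic amine oxide. The new bond C6-O2 forms and C4-N1 breaks. In the reactant, N1 carries a formal positive charge and is bonded to two methyl groups, to O2 and to the methylene carbon C4; O2 carries a formal negative charge and has N1 as its sole partner. C4 is bonded to C3, and C3 is joined to C6 by a double bond drawn trans. C6 carries one hydrogen and a dioxolane group, a five-membered ring with two oxygen atoms, attached through the ring carbon that lies between those oxygens. C6-C3 drops to a single bond and C3-C4 rises to a double bond, which makes C3 and C4 a vinyl group with a methylene end. In the product, N1 carries no formal charge and O2 bridges N1 and C6. C6 is a stereocentre with O2, C3, a hydrogen and the dioxolane carbon as its four partners, and the product is drawn as one enantiomer. Every barrier here is an electronic energy at B3LYP-D3(BJ)/def2-SVP; nothing was optimised in a solvent model: the gas-phase geometries are kept, and the energy in such a model is computed on them as they are; every barrier is taken from the reactant at its lowest located minimum. The barrier of this step is 9.0 kcal/mol in the gas phase, 14.8 kcal/mol in a conductor-like polarizable continuum model of acetonitrile; that makes a shift of +5.8 kcal/mol. Looking at all 91 counted steps of this class, a median shift of +4.3 kcal/mol is found, and a span of +2.1 kcal/mol to +5.6 kcal/mol for eight of ten; this step belongs to those counted and lies above that span. With a further step of the class in view, to get the barrier in the conductor-like model of acetonitrile, add 4.3 kcal/mol to the one in the gas phase; the margin that goes with the estimate is 2.2 kcal/mol, the farthest that the span runs from its median; what the margin covers is the shift's spread among the counted steps, not a model's error; the margin of this class is larger than half of its median shift (2.2 kcal/mol against 4.3 kcal/mol): in eight of ten counted steps the barrier shifts the same way, by +2.1 kcal/mol at one end and +5.6 kcal/mol at the other, so the class gives the direction and not the size. On the present step 9.0 kcal/mol plus 4.3 kcal/mol comes out at 13.3 kcal/mol; the barrier computed in the conductor-like model of acetonitrile is 14.8 kcal/mol; the two lie 1.5 kcal/mol apart, inside the margin; the barrier in the gas phase, left as it is, lies 5.8 kcal/mol from the value computed in the conductor-like model of acetonitrile; a step past the span's end nearer the median may still be inside the margin, which goes by the longer side. With the geometries unchanged, a better level, ωB97M-V/def2-TZVP, gives this step a gas-phase barrier of 19.7 kcal/mol.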